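The bonds at stake stand in `CCC[C:7](=[O:1])[N:2](C)[SiH3:4]>>CCC/[C:7]([O:1][SiH3:4])=[N:2]\C`: Si4-O1 forms and Si4-N2 breaks. N2-C7 rises to a double bond and C7-O1 drops to a single bond. Si4 starts on N2 and ends on O1, within one molecule.

As drawn, from left to right, this step is a 1,3-shift of a silyl group from nitrogen to oxygen.

How high is the saddle point of this step? Several correct numbers can be quoted for that one point, so which kind of energy is meant, and from which starting point is it counted?

Throughout, barriers are counted from the reactant at its lowest located minimum; unless something else is named they are given in electronic energy, in the gas phase, at ωB97M-V/def2-TZVP//B3LYP-D3(BJ)/def2-SVP. For this step the calculation gives an 11.4 kcal/mol barrier in electronic energy above the reactant at its lowest located minimum at ωB97M-V/def2-TZVP//B3LYP-D3(BJ)/def2-SVP in the gas phase.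

What becomes of that height once the vibrations of the nuclei enter? The computed step then has a 10.9 kcal/mol barrier in electronic energy with zero-point energy above the reactant at its lowest located minimum at ωB97M-V/def2-TZVP//B3LYP-D3(BJ)/def2-SVP in the gas phase.

And once thermal terms join them? Here the saddle point carries a 10.7 kcal/mol barrier in enthalpy above the reactant at its lowest located minimum at ωB97M-V/def2-TZVP//B3LYP-D3(BJ)/def2-SVP in the gas phase.

What does a free energy report? One treatment brings a 10.4 kcal/mol barrier in free energy (harmonic, 1 atm) above the reactant at its lowest located minimum at ωB97M-V/def2-TZVP//B3LYP-D3(BJ)/def2-SVP in the gas phase. The other treatment brings a 10.9 kcal/mol barrier in free energy (low modes after Grimme, 1 atm) above the reactant at its lowest located minimum at ωB97M-V/def2-TZVP//B3LYP-D3(BJ)/def2-SVP in the gas phase.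

Does the reference state matter as well? The standard state names the pressure or concentration at which each species is taken to be present when its free energy is quoted, and for a dissolved species it is a fixed concentration. On that footing the computed step has a 10.4 kcal/mol barrier in free energy (harmonic, 1 M) above the reactant at its lowest located minimum at ωB97M-V/def2-TZVP//B3LYP-D3(BJ)/def2-SVP in the gas phase. Its counterpart from the other treatment of the low modes is a 10.9 kcal/mol barrier in free energy (low modes after Grimme, 1 M) above the reactant at its lowest located minimum at ωB97M-V/def2-TZVP//B3LYP-D3(BJ)/def2-SVP in the gas phase.

From where is the count made? This step begins from a single molecule, so there are no separated partners to weigh. A second starting point is the minimum that the path itself reaches on the reactant side. From it the calculation has an 11.4 kcal/mol barrier in electronic energy above the minimum at the reactant end of the path at ωB97M-V/def2-TZVP//B3LYP-D3(BJ)/def2-SVP in the gas phase.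

Where does the step lead? The path ends at `CCC/C(=N\C)O[SiH3]`. The step has a 5.9 kcal/mol reaction energy in electronic energy between the minima at the two ends of the path at B3LYP-D3(BJ)/def2-SVP in the gas phase. The step has a 4.0 kcal/mol reaction energy in electronic energy between the minima at the two ends of the path at ωB97M-V/def2-TZVP//B3LYP-D3(BJ)/def2-SVP in the gas phase.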